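The bonds to be made and broken, named by their atom labels, are read from the step as drawn: `COc1ccc[n:4][c:7]1[N:8]=[N+:5]=[N-:3]>>COc1ccc[n:4]2[c:7]1[n:8][n:5][n:3]2`. As drawn, from left to right, this step is an azide-tetrazole ring closure.

The new bond is N4-N3, and the drawing marks none as broken. On the left stands a single molecule, a pyridine whose ring nitrogen is N4. The adjacent ring carbon, C7, carries the azide group, a chain of three nitrogens in which N8 is attached to C7, N5 stands in the middle and N3 is the terminal atom. N5 bears a formal positive charge and N3 a formal negative charge. N4 carries no substituent in this molecule and has two ring bonds.

On the right stands one molecule as well, a fused bicyclic compound in which a six-membered ring and a five-membered tetrazole ring share the atoms N4 and C7. The former azide chain is now part of that five-membered ring, which contains N4, N3, N5, N8 and C7. N4 has a third ring bond, the one to N3, and the product is drawn with neutral atoms throughout. C7-N8, a single bond on the left, gains double-bond character in the new ring. A methoxy group sits on the ring carbon beside C7.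

Energies, geometries and harmonic frequencies alike come from B3LYP-D3(BJ)/def2-SVP, gas phase; both reaction energies are taken between the reactant and the product, each at its lowest located minimum, the reactant side's energy being taken off the product side's; throughout this class one molecule becomes another. The electronic reaction energy of this step, -1.2 kcal/mol, becomes -0.3 kcal/mol with zero-point energy: the correction amounts to +0.9 kcal/mol. Zero-point energy is what vibrations hold even at absolute zero; the number of molecules stays the same, so no free motion is traded for vibration: the correction comes from vibrations that have grown stiffer or softer. Leaving the class aside and counting all 14,077 computed steps in which one molecule becomes another, none larger than 26 non-hydrogen atoms, the correction has a median of 0.0 kcal/mol, and four in five lie between -0.9 kcal/mol and +1.8 kcal/mol; for any such step of a class not counted here the electronic reaction energy stands as the estimate; margin 1.8 kcal/mol. +1.0 kcal/mol is the median correction of 401 counted steps of this one class; four in five of them lie from +0.9 kcal/mol to +1.7 kcal/mol; the step told here stands at the lower end of that range. The class's rule gives a further step's reaction energy with zero-point energy as its electronic reaction energy plus 1.0 kcal/mol, give or take 0.7 kcal/mol, as far as that range reaches from the median; neither margin says how accurate a reaction energy is at this level: each measures the spread of the correction. This step by the coarser rule: -1.2 kcal/mol unchanged, against -0.3 kcal/mol from the calculation, a gap of 0.9 kcal/mol, inside that rule's margin of 1.8 kcal/mol. With the class's median instead, -1.2 kcal/mol plus 1.0 kcal/mol makes -0.2 kcal/mol, 0.1 kcal/mol away from the computed -0.3 kcal/mol, inside the class's margin of 0.7 kcal/mol; the nearer estimate is the class's.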